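Start with what is drawn in `[OH-:6].CC(C)[CH2:9][S+:8](C)C>>CC(C)[CH2:9][OH:6].C[S:8]C`. C9 is a methylene carbon. On one side it carries S8, and on the other side it is joined to a carbon that bears two methyl groups. S8 holds two further methyl groups and a formal positive charge, and O6 is the oxygen of hydroxide, with a formal negative charge. On the right stand two neutral molecules, the primary alcohol `CC(C)[CH2:9][OH:6]` and dimethyl sulfide `C[S:8]C`. The new bond O6-C9 forms and the bond C9-S8 breaks. The step drawn here, read from left to right, is a bimolecular nucleophilic substitution at an onium salt by an anion.

The forecaster pictured the oxygen attacking C9 from the side opposite S8. The forecaster reasoned that a primary carbon would keep that approach open. It expected the positive sulfur to make C9 a strong target and dimethyl sulfide to leave readily. The branched carbon next door should add to the barrier, though less than branching on C9 itself would. The forecaster thought the pull between the two opposite charges would also help the climb. The forecaster concluded that the step should still have a real barrier above the separated ions.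

The forecaster reasoned that the separated ions would start high in energy in the polar medium. It expected the step to turn two charges into neutral molecules and to build a strong carbon-oxygen bond. The forecaster thought the medium would damp the attraction of the ions, but it still expected a strongly downhill step.

Heights need ground rules first. Unless something else is named, an energy here is an electronic energy at ωB97M-V/def2-TZVP on geometries from B3LYP-D3(BJ)/ma-def2-SVP (with p functions on hydrogen) in a conductor-like polarizable continuum model of acetonitrile and a barrier is counted from the separated molecules; the geometries were optimised in that medium too. In the calculation the climb comes out as a 9.8 kcal/mol barrier at ωB97M-V/def2-TZVP//B3LYP-D3(BJ)/ma-def2-SVP (with p functions on hydrogen) in a conductor-like polarizable continuum model of acetonitrile, in electronic energy, above the separated molecules. On that height, the blind forecast of 9.0 kcal/mol for the barrier in electronic energy above the separated molecules at ωB97M-V/def2-TZVP//B3LYP-D3(BJ)/ma-def2-SVP (with p functions on hydrogen) in a conductor-like polarizable continuum model of acetonitrile turned out 0.8 kcal/mol too low, which counts as a hit.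

This is one way of quoting the saddle point, and the others come from the same structures. With zero-point energy included the step shows a 9.8 kcal/mol barrier at ωB97M-V/def2-TZVP//B3LYP-D3(BJ)/ma-def2-SVP (with p functions on hydrogen) in a conductor-like polarizable continuum model of acetonitrile, in electronic energy with zero-point energy, above the separated molecules. Enthalpy brings a 9.6 kcal/mol barrier at ωB97M-V/def2-TZVP//B3LYP-D3(BJ)/ma-def2-SVP (with p functions on hydrogen) in a conductor-like polarizable continuum model of acetonitrile, in enthalpy, above the separated molecules. The harmonic free energy gives a 17.2 kcal/mol barrier at ωB97M-V/def2-TZVP//B3LYP-D3(BJ)/ma-def2-SVP (with p functions on hydrogen) in a conductor-like polarizable continuum model of acetonitrile, in free energy (harmonic, 1 atm), above the separated molecules. Free energy with the low modes after Grimme gives a 17.7 kcal/mol barrier at ωB97M-V/def2-TZVP//B3LYP-D3(BJ)/ma-def2-SVP (with p functions on hydrogen) in a conductor-like polarizable continuum model of acetonitrile, in free energy (low modes after Grimme, 1 atm), above the separated molecules. The standard state is the reference concentration at which the free energy of each dissolved molecule is counted. With the molar standard state, the harmonic free energy gives a 15.3 kcal/mol barrier at ωB97M-V/def2-TZVP//B3LYP-D3(BJ)/ma-def2-SVP (with p functions on hydrogen) in a conductor-like polarizable continuum model of acetonitrile, in free energy (harmonic, 1 M), above the separated molecules. The same standard state with the low modes after Grimme leaves a 15.8 kcal/mol barrier at ωB97M-V/def2-TZVP//B3LYP-D3(BJ)/ma-def2-SVP (with p functions on hydrogen) in a conductor-like polarizable continuum model of acetonitrile, in free energy (low modes after Grimme, 1 M), above the separated molecules.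

The structures can stay put while the method changes, and that is the next thing to look at. Keeping the structures of the saddle point and of the minima on both sides as B3LYP-D3(BJ)/ma-def2-SVP (with p functions on hydrogen) gave them, the barrier in electronic energy above the separated molecules in a conductor-like polarizable continuum model of acetonitrile is 11.4 kcal/mol at B3LYP-D3(BJ)/ma-def2-SVP (with p functions on hydrogen), 6.5 kcal/mol at B3LYP-D3(BJ)/def2-TZVP, 11.0 kcal/mol at M06-2X/def2-TZVP, 8.8 kcal/mol at PBE0-D3(BJ)/def2-TZVP and 9.8 kcal/mol at ωB97M-V/def2-TZVP.

What remains is where the step leads. The step has a reaction energy of -33.9 kcal/mol at B3LYP-D3(BJ)/ma-def2-SVP (with p functions on hydrogen) in a conductor-like polarizable continuum model of acetonitrile, in electronic energy, between the minima at the two ends of the path. It also has a reaction energy of -37.9 kcal/mol at ωB97M-V/def2-TZVP//B3LYP-D3(BJ)/ma-def2-SVP (with p functions on hydrogen) in a conductor-like polarizable continuum model of acetonitrile, in electronic energy, between the minima at the two ends of the path. It has a reaction energy of -45.7 kcal/mol at ωB97M-V/def2-TZVP//B3LYP-D3(BJ)/ma-def2-SVP (with p functions on hydrogen) in a conductor-like polarizable continuum model of acetonitrile, in electronic energy, between the separate, relaxed molecules of the two sides. The blind forecast of -55.0 kcal/mol for the reaction energy in electronic energy between the separate, relaxed molecules of the two sides at ωB97M-V/def2-TZVP//B3LYP-D3(BJ)/ma-def2-SVP (with p functions on hydrogen) in a conductor-like polarizable continuum model of acetonitrile turned out 9.3 kcal/mol too low.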